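How high is the barrier of this step, and which number do I quote?

Two bonds have to be made in `FC(F)(F)[C:9]([CH:10]=[C:6]=[O:3])=[O:7].C[C:1](CC(F)(F)F)=[O:5]>>C[C@:1]1(CC(F)(F)F)[O:7][C:9](C(F)(F)F)=[CH:10][C:6](=[O:3])[O:5]1`: O7-C1 and C6-O5. As drawn, no bond breaks outright. C1-O5 drops to a single bond, O7-C9 drops to a single bond, C10-C6 drops to a single bond, and C9-C10 rises to a double bond. C6 is the ketene carbon, O7 the ketone oxygen on C9, which bears a trifluoromethyl group, and C1 the carbonyl carbon of the second molecule, which bears a methyl group and a trifluoroethyl group. The ring of the product has six atoms.

As drawn, from left to right, this step is a [4+2] cycloaddition of an alpha-oxoketene with a carbonyl compound to a 1,3-dioxin-4-one.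

How high does the saddle point between these two ends stand? Does it keep that height from one kind of energy to the next? And what does the standard state do to it?

Let us begin from the bare electronic energy. Energies are given in electronic energy at ωB97M-V/def2-TZVP//B3LYP-D3(BJ)/def2-SVP in the gas phase, unless something else is named, and a barrier is counted from the separated molecules. The calculation gives this saddle point a barrier of 2.0 kcal/mol in electronic energy above the separated molecules at ωB97M-V/def2-TZVP//B3LYP-D3(BJ)/def2-SVP in the gas phase. Now include the zero-point energy, and the step shows a barrier of 3.8 kcal/mol in electronic energy with zero-point energy above the separated molecules at ωB97M-V/def2-TZVP//B3LYP-D3(BJ)/def2-SVP in the gas phase. Enthalpy comes next, with a barrier of 3.2 kcal/mol in enthalpy above the separated molecules at ωB97M-V/def2-TZVP//B3LYP-D3(BJ)/def2-SVP in the gas phase. Free energy brings a barrier of 17.6 kcal/mol in free energy (harmonic, 1 atm) above the separated molecules at ωB97M-V/def2-TZVP//B3LYP-D3(BJ)/def2-SVP in the gas phase. Taken as a shift, going from electronic energy to free energy (harmonic, 1 atm) at B3LYP-D3(BJ)/def2-SVP in the gas phase raises the barrier, counted from the separated molecules, by 15.6 kcal/mol.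

The next choice concerns the soft vibrations. The treatment of low modes after Grimme gives each vibration an entropy between that of a harmonic oscillator and that of a free rotor, the closer to the rotor the softer the vibration, while zero-point energy and enthalpy stay harmonic. With that treatment the saddle point carries a barrier of 18.3 kcal/mol in free energy (low modes after Grimme, 1 atm) above the separated molecules at ωB97M-V/def2-TZVP//B3LYP-D3(BJ)/def2-SVP in the gas phase.

The last choice is the standard state. The harmonic treatment then gives a barrier of 15.7 kcal/mol in free energy (harmonic, 1 M) above the separated molecules at ωB97M-V/def2-TZVP//B3LYP-D3(BJ)/def2-SVP in the gas phase. The treatment after Grimme then gives a barrier of 16.4 kcal/mol in free energy (low modes after Grimme, 1 M) above the separated molecules at ωB97M-V/def2-TZVP//B3LYP-D3(BJ)/def2-SVP in the gas phase. Each of these numbers belongs to the same saddle point.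

Where does the step lead? It has a -20.4 kcal/mol reaction energy in electronic energy between the minima at the two ends of the path at B3LYP-D3(BJ)/def2-SVP in the gas phase. It also has a -21.1 kcal/mol reaction energy in electronic energy between the minima at the two ends of the path at ωB97M-V/def2-TZVP//B3LYP-D3(BJ)/def2-SVP in the gas phase.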